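`CN(C)C(=O)[C@H:2]1[CH2:6][O:4][C:3]1=O`

Keep your eye on C2-C3, C6-O4, C2-C6 and O4-C3 as you read this reaction: `CN(C)C(=O)[C@H:2]1[CH2:6][O:4][C:3]1=O>>CN(C)C(=O)[CH:2]=[CH2:6].O=[C:3]=[O:4]`. The step drawn here, read from left to right, is a loss of carbon dioxide from a beta-lactone ([2+2] cycloreversion to an alkene). What does the left side hold? It holds one molecule with a four-membered ring made of C2, C3, O4 and C6. C3 is the ring's carbonyl carbon, with its oxygen outside the ring, and O4 is the ring oxygen, bonded to both C3 and C6. C2 carries one hydrogen and the dimethylamide group, attached through that group's carbonyl carbon, and it is a stereocentre as drawn. C6 is a methylene carbon between C2 and O4. What stands on the right? There are two separate molecules. One is the alkene `[CH2:6]=[CH:2]C(=O)N(C)C`, an amide with C2 and C6 at its double bond. The other is carbon dioxide, `O=[C:3]=[O:4]`, made of C3, O4 and the former carbonyl oxygen. Which bonds are gone? C2-C3 breaks, and C6-O4 breaks. Which bonds are new on the product side? C2-C6 rises to a double bond, and O4-C3 rises to a double bond. And the stereocentre at C2? The alkene has none. The energies are electronic, in the gas phase; reaction energies are differences between the separate, relaxed molecules of the two sides; one set of geometries, optimised at B3LYP-D3(BJ)/def2-SVP, serves both levels. At B3LYP/def2-SVP this step's reaction energy is -12.5 kcal/mol; at B3LYP-D3(BJ)/def2-SVP it is -8.5 kcal/mol; the shift is +4.0 kcal/mol. For this class (172 counted steps), the shift has its median at +4.2 kcal/mol; +3.4 kcal/mol to +4.8 kcal/mol holds eight of ten; this step is among those counted and lies inside that span. As to a further step of the class, add 4.2 kcal/mol to the value at B3LYP/def2-SVP, and the result estimates its reaction energy at B3LYP-D3(BJ)/def2-SVP, with a margin of 0.8 kcal/mol, that span's farthest reach from its median; such a margin covers the move from one level to the other and says nothing of the error left at the second. Worked on this step, -12.5 kcal/mol plus 4.2 kcal/mol makes -8.3 kcal/mol; the calculation at B3LYP-D3(BJ)/def2-SVP has -8.5 kcal/mol, 0.2 kcal/mol away, inside the margin.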